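How far does the barrier of a step like this one shift between two kinds of calculation, and what do I allow for on the next step of its kind? Start with the drawing, which shows every group on the reacting atoms: `COc1ccc([C:9](=O)[O:8]/[CH:1]=[CH:6]\[C:5](C)=[O:3])cc1>>COc1ccc([C:9](=O)[O:3]/[C:5](C)=[CH:6]\[CH:1]=[O:8])cc1`. The step drawn here, read from left to right, is a 1,5-shift of an acyl group between the two oxygens of an enol ester of a 1,3-dicarbonyl compound.

Take the reactant, `COc1ccc([C:9](=O)[O:8]/[CH:1]=[CH:6]\[C:5](C)=[O:3])cc1`, group by group. C1 bears one hydrogen and O8, and C6 bears one hydrogen. C1 and C6 share a carbon-carbon double bond, drawn with O8 and C5 on the same side. C5 is the ketone carbon: it carries a methyl group and a double bond to O3. O8 links C1 to C9, the ester carbonyl carbon. C9 also bears its own carbonyl oxygen and a benzene ring, and that ring has a methoxy group across from C9. The ends of the chain differ: C1 bears a hydrogen where C5 bears a methyl group.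

Now the bonds. O8-C9 breaks and O3-C9 forms, and the acyl group passes from one end of the chain O8, C1, C6, C5, O3 to the other. The bonds along that chain change in the same step. C1-O8 rises to a double bond and C6-C1 drops to a single bond. C5-C6 rises to a double bond and O3-C5 drops to a single bond.

The product is `COc1ccc([C:9](=O)[O:3]/[C:5](C)=[CH:6]\[CH:1]=[O:8])cc1`. C1 now bears O8 as an aldehyde oxygen, and C5 bears the methyl group and O3, the new ester oxygen on C9.

Both barriers are electronic energies in the gas phase, counted from the reactant at its lowest located minimum, on geometries from B3LYP-D3(BJ)/def2-SVP. This step's barrier reads 24.6 kcal/mol at M06-2X/def2-TZVP and 21.7 kcal/mol at ωB97M-V/def2-TZVP, a move by -2.9 kcal/mol. In its class, 160 steps computed alike, the same change comes to -2.1 kcal/mol in the median and to between -2.6 kcal/mol and -1.7 kcal/mol in eight of ten: this step lies under the lower end of that span. The barrier at M06-2X/def2-TZVP with the class's median added came within 0.5 kcal/mol of the barrier at ωB97M-V/def2-TZVP in eight of ten or more of these steps: allow for as much on a next step of the class. This step's own sum, 22.5 kcal/mol, misses its barrier at ωB97M-V/def2-TZVP by 0.8 kcal/mol: more than the allowance.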